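`C/[C:8](C1CC1)=[S+:3]\[O-:4].c1coc([C:2]#[CH:7])n1>>C[C@:8]1(C2CC2)[S:3][O:4][C:2](c2ncco2)=[CH:7]1`

`C/[C:8](C1CC1)=[S+:3]\[O-:4].FC(F)(F)[C:2]#[CH:7]>>C[C@:8]1(C2CC2)[S:3][O:4][C:2](C(F)(F)F)=[CH:7]1`

The pair shown is made of two reactions of a single class: from left to right as drawn, a 1,3-dipolar cycloaddition of a sulfine (a thiocarbonyl oxide) to an alkyne each time.

In both the oxazol-2-yl member and the trifluoromethyl member, the left-hand side holds the same sulfine, in which C8 carries a methyl group and a cyclopropyl group and is doubly bonded to S3, while S3 bears a positive formal charge and is singly bonded to O4, which bears a negative one. Beside it stands a terminal alkyne, whose C7 carries hydrogen and whose C2 carries the varied group. The right-hand side of each reaction is one molecule, a ring of five atoms running C8, S3, O4, C2, C7, free of formal charges. Two bonds are new on that side: C8-C7 forms and O4-C2 forms. C8-S3 drops to a single bond. C7-C2, a triple bond on the left-hand side, is a double bond on the right-hand side. One group is changed from one member to the other: the oxazol-2-yl member has an oxazol-2-yl group, a five-membered ring joined through the carbon between its oxygen and nitrogen, where the trifluoromethyl member has a trifluoromethyl group, joined through its carbon. On the left-hand side this group sits directly on the alkyne carbon C2, and on the right-hand side directly on the ring carbon C2, an atom whose bonds change, next to O4 and C7.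

Lower means more negative or less positive, and a lower member is named only where the two differ by more than 1.0 kcal/mol; the structures of reactants and products were optimised once, at B3LYP-D3(BJ)/def2-SVP, and their harmonic frequencies come from that level too; the level B3LYP-D3(BJ)/def2-SVP and the gas phase are common to the four reaction energies; for both members the reaction energy is taken between the separate, relaxed molecules of the two sides, right-hand side less left-hand side; a molecule's zero-point-corrected energy takes in, beside the electronic energy, the energy that its harmonic vibrations keep at absolute zero. The oxazol-2-yl member has a reaction energy of -61.7 kcal/mol in electronic energy, the trifluoromethyl member one of -64.3 kcal/mol, so that the trifluoromethyl member lies 2.6 kcal/mol lower. In the zero-point-corrected energy, -57.8 kcal/mol is computed as the reaction energy of the oxazol-2-yl member, -60.2 kcal/mol as that of the trifluoromethyl member; the trifluoromethyl member's reaction energy is the lower of the two, by 2.4 kcal/mol. Subtracting the oxazol-2-yl member's reaction energy from the trifluoromethyl member's gives the energy of a formal exchange: the trifluoromethyl member's reaction forwards, the oxazol-2-yl member's backwards. The oxazol-2-yl member's reaction energy shifts by +3.9 kcal/mol between electronic energy and the zero-point-corrected energy; the trifluoromethyl member's shifts by +4.1 kcal/mol: the difference goes from -2.6 kcal/mol to -2.4 kcal/mol, a change of 0.2 kcal/mol. For this class the count runs over 566 pairs, which draw on 461 reactions: a pair's difference changes by a median of 0.2 kcal/mol, against 4.3 kcal/mol for a reaction energy alone, both as sizes; in eight pairs out of ten the change is 0.3 kcal/mol or less; ranking is possible in electronic energy for 435 pairs: in the zero-point-corrected energy the ranking comes out the same in 422, opposite in none, too close to call in 13; this pair was itself counted. In the case of one more pair from this class, the difference in electronic energy is kept as the estimate in the zero-point-corrected energy, with 0.3 kcal/mol either way covering eight cases out of ten; the ranking is kept in 422 of 435 ranked pairs; single reaction energies are shifted at least twice as much, 4.3 kcal/mol against 0.2 kcal/mol in the median; the counts compare one setting with the other and give no verdict on the harmonic treatment. This pair's own difference changes by 0.2 kcal/mol between the two settings, within the rule's 0.3 kcal/mol; the ranking is the same both times: the trifluoromethyl member lies lower in electronic energy and in the zero-point-corrected energy.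

How often such an estimate holds was counted on some computed cases of the class; for further cases it may hold less often.

The def2-SVP basis is too small for the bonds of oxidised sulfur. The electronic reaction energies are better taken from ωB97M-V/def2-TZVP, which on the same geometries gives -51.5 kcal/mol for the oxazol-2-yl member and -53.6 kcal/mol for the trifluoromethyl member.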